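Bonds change at a single rhodium centre in this step: `[Rh+2:4]<-1<-2<-3<-4(<-[n:5]5c6scc(c6c(Nc6ncncc6)nc5-c5nc(C)cc[cH:3]5)C)([O:6]C(=[O:1])C(C)(C)C)<-[c]5(C)[c-]1(C)[c]4([c]2([c]35C)C)C>>[Rh+2:4]<-1<-2<-3<-4<-5([c:3]6c(-c7nc(c8c(C)csc8[n:5]71)Nc1ccncn1)nc(cc6)C)(<-[c-]1([c]2(C)[c]3(C)[c]4(C)[c]51C)C)<-[O:6]=C([OH:1])C(C)(C)C`. As drawn, Rh4-C3 and H3-O1 form, and C3-H3 breaks. The step is a carbon-hydrogen cleavage at rhodium in which a bound carboxylate takes the hydrogen. In the starting complex Rh4 carries pentamethylcyclopentadienyl and pivalate. N5 of a thiophene-fused pyrimidine also sits on the metal, and the methylpyridine ring attached beside it carries C3. That fused core further bears a pyrimidinylamino group on its pyrimidine ring and a methyl group on its thiophene ring. OrbMol v2 (a neural network potential) gave both geometries and energies. An arrow in the drawing marks a ligand atom that lends electrons to the metal, and neighbouring carbons with arrows are held side-on as one unit. The new Rh4-C3 bond completes a five-membered ring running through N5, and O1 ends as the hydroxyl oxygen of pivalic acid, which stays on the metal through O6.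

The drawing leaves several matters open. What contact does C3 have with the metal before anything moves? The drawing omits it, but at the start C3 is in contact with Rh4. What total charge does the complex bear, and what stands beside it? The whole bears a single positive charge in all, and the counterion was left out. From which form is the climb counted? The barrier starts from the form with one free carboxylate arm, not from the chelate.

The geometry comes next, taken at the three points. Before the step Rh4-C3 is 2.63 Å, at the saddle point 2.23 Å, after the step 2.05 Å. Before the step C3-H3 is 1.09 Å, at the saddle point 1.32 Å. At the transition state H3-O1 is 1.34 Å, after the step 0.98 Å. How straight is the path of the travelling hydrogen? The angle C3-H3-O1 is 165° in the transition structure. What happens to the oxygen that stays on the metal? At the saddle point Rh4-O6 comes to 2.09 Å; it is 2.04 Å before the step and 2.17 Å after the step. How does the new ring take shape? At the saddle point the angle N5-Rh4-C3 is 76°, after the step 78°. At the transition state the angle O6-Rh4-C3 comes to 101°.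

The energies come last. OrbMol v2 approximates ωB97M-V/def2-TZVPD; a small network taught at that level on like steps corrected its electronic energies. Zero-point energy is missing from the electronic energies, while a hydrogen moves in this step. The zero is the starting form, with gas-phase electronic energy. The step costs a 6.2 kcal/mol barrier. The barrier belongs to one initial conformer. Counted from the start, the final form is 9.2 kcal/mol lower. That leaves 15.4 kcal/mol for the reverse step. Just this step of the cycle was calculated.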